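`C[N:3](C)[C:9](=[O:2])[C:1]#[C:6]O`

Start with the bonds, and you have the whole step in view. N3-C1 forms and N3-C9 breaks. Here is the labelled reaction: `C[N:3](C)[C:9](=[O:2])[C:1]#[C:6]O>>[H]/[O+]=[C-:6]\[C:1](=[C:9]=[O:2])[N:3](C)C`.

What does that amount to? In the reactant `C[N:3](C)[C:9](=[O:2])[C:1]#[C:6]O` the dimethylamino nitrogen N3 sits on the carbonyl carbon C9, and C9 is bonded to the alkyne carbon C1. In the product `[H]/[O+]=[C-:6]\[C:1](=[C:9]=[O:2])[N:3](C)C` the same nitrogen sits on C1, one atom along the chain. C9 keeps O2 and C1 as its only neighbours. As drawn, C6-C1 drops to a single bond from the triple bond of the alkyne, and C9-C1 rises to a double bond, as does the bond from C6 to the hydroxyl oxygen. The hydroxyl oxygen on C6 is drawn with a positive formal charge in the product, and C6 with a negative one.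

Which atoms take part at the saddle point? N3, C9 and C1, and there the reacting atoms form a ring of three atoms.

Now you can put the questions. How high is the barrier of this shift? How much does that number move when the level of theory is changed while the structures are kept? Before any energy comes the convention: unless something else is named, an energy here is an electronic energy at B3LYP-D3(BJ)/def2-SVP in the gas phase, and a barrier is counted from the minimum at the reactant end of the path.

At the level that gave the geometries, you meet a 56.0 kcal/mol barrier in electronic energy above the minimum at the reactant end of the path at B3LYP-D3(BJ)/def2-SVP in the gas phase. Where does the path end? For the product side the computation returns a reaction energy in electronic energy between the minima at the two ends of the path at B3LYP-D3(BJ)/def2-SVP in the gas phase that comes to 31.2 kcal/mol.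

Now turn to the second level. The single points then give a 57.2 kcal/mol barrier in electronic energy above the minimum at the reactant end of the path at B3LYP/def2-SVP//B3LYP-D3(BJ)/def2-SVP in the gas phase. Seen from the other side, at B3LYP-D3(BJ)/def2-SVP, in electronic energy, the D3(BJ) dispersion term lowers the barrier, counted from the minimum at the reactant end of the path, by 1.2 kcal/mol. The product end now has a reaction energy in electronic energy between the minima at the two ends of the path at B3LYP/def2-SVP//B3LYP-D3(BJ)/def2-SVP in the gas phase that comes to 32.7 kcal/mol.

What about the third level? On the same structures you find a 59.1 kcal/mol barrier in electronic energy above the minimum at the reactant end of the path at M06-2X/def2-TZVP//B3LYP-D3(BJ)/def2-SVP in the gas phase. The two ends of the path are separated by a reaction energy in electronic energy between the minima at the two ends of the path at M06-2X/def2-TZVP//B3LYP-D3(BJ)/def2-SVP in the gas phase that comes to 32.9 kcal/mol. As for the shift of the barrier, set against B3LYP-D3(BJ)/def2-SVP, M06-2X/def2-TZVP//B3LYP-D3(BJ)/def2-SVP raises the barrier, counted from the minimum at the reactant end of the path, by 3.1 kcal/mol, both in electronic energy in the gas phase.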